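`O=[c:4]1[o:9][c:1](-c2cccc(OC(F)(F)F)c2)[n:3][s:8]1`

A: Start at C1: it carries an aryl ring, and that ring bears a trifluoromethoxy group meta to C1.

B: And the neighbours of C1 in the five-membered ring?

A: C1 is bonded to O9 on one side and to N3 on the other. N3 goes on to S8, S8 to C4, and C4 is bonded back to O9.

B: What sits on C4?

A: An exocyclic carbonyl oxygen, which bears no label. C4 therefore stands between S8 and O9 and holds that carbonyl oxygen as well, so this carbon has a sulfur and two oxygens around it.

B: Write out the reaction as drawn.

A: Here it is: `O=[c:4]1[o:9][c:1](-c2cccc(OC(F)(F)F)c2)[n:3][s:8]1>>O=[C:4]=[O:9].FC(F)(F)Oc1cccc([C:1]#[N+:3][S-:8])c1`.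

B: Read the right-hand side for me.

A: There are two products. C4 leaves with O9 and the carbonyl oxygen as carbon dioxide. The aryl ring stays on C1, and C1, N3 and S8 remain as an open chain, drawn with a positive formal charge on N3 and a negative formal charge on S8.

B: Which ring bonds have to go to get there?

A: Two of them. C1-O9 breaks and S8-C4 breaks. The nitrogen-sulfur bond stays in place, and so does the bond from C1 to the aryl ring.

B: Does the trifluoromethoxy group take part in the change?

A: It stands outside the ring, and none of its bonds changes as drawn.

B: Then we can put an energy on the step.

A: Each number in a solvent rests on single points at the gas-phase geometries, in electronic energy at B3LYP-D3(BJ)/def2-SVP, and is set against the gas phase; the barrier is counted from the minimum at the reactant end of the path; up to 0.5 kcal/mol counts as about the same. The calculation finds a barrier of 34.9 kcal/mol in the gas phase.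

B: In acetonitrile the conductor-like model lowers the barrier by 1.0 kcal/mol and SMD lowers it by 1.4 kcal/mol.

A: In toluene the conductor-like model lowers the barrier by 0.5 kcal/mol and SMD lowers it by 0.8 kcal/mol: the first counts as about the same as in the gas phase.

B: Between the two solvents in the conductor-like model the barrier differs by 0.5 kcal/mol, which counts as about the same.

A: The aryl ring and its trifluoromethoxy group carry no labels in the reaction as drawn.

B: Charges are IAO charges.

A: The labelled atoms are C1, N3, S8, C4 and O9, the five ring atoms of the reactant as drawn: C1-O9 breaks, S8-C4 breaks, C1-N3 rises to a triple bond and C4-O9 rises to a double bond.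

B: At the transition state the labelled atoms bear 0.21 e less charge, signs aside, than at the reactant end of the path. Take 100 steps computed alike whose labelled atoms bear over 0.10 e less charge, signs aside, at the transition state: acetonitrile in the conductor-like model lowers the barrier in 31 of them, leaves it about the same in 35 and raises it in 34; this step is among the 31 with the lower barrier; in SMD acetonitrile lowers this step's barrier. This step's gas-phase barrier is better taken from ωB97M-V/def2-TZVP, which on the same geometries gives 42.8 kcal/mol.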